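The bonds to be made and broken are read off `c1ccc(O[C:8]([CH:1]=[C:7]=[O:3])=[O:10])cc1.FC(F)C[CH:4]=[O:2]>>FC(F)C[C@@H:4]1[O:10][C:8](Oc2ccccc2)=[CH:1][C:7](=[O:3])[O:2]1`. Two bonds form, O10-C4 and C7-O2, and each joins one molecule to the other. No bond breaks outright as drawn, and no atom leaves either molecule: every other change is a change of bond order. The step drawn here, read from left to right, is a [4+2] cycloaddition of an alpha-oxoketene with a carbonyl compound to a 1,3-dioxin-4-one.

What are the two molecules? The ketene `c1ccc(O[C:8]([CH:1]=[C:7]=[O:3])=[O:10])cc1` has C7 doubly bonded to C1 and carrying O3. C1 bears one hydrogen and is joined to C8, the carbonyl carbon of a phenyl ester. O10 is the carbonyl oxygen on C8, and a phenoxy group is the other substituent there. The aldehyde `FC(F)C[CH:4]=[O:2]` has its carbonyl carbon at C4 and its carbonyl oxygen at O2.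

What stands on the reacting atoms of the aldehyde? C4 bears one hydrogen and a methylene group, and this methylene is joined to a carbon with two fluorines and one hydrogen. The fluorines therefore stand on the carbon two bonds away from C4, and neither sits on an atom of the new bonds.

Which atoms make up the new ring? The ketene contributes the chain O10, C8, C1, C7, and the aldehyde contributes C4 and O2. O10 is joined to C4 and C7 is joined to O2, so a six-membered ring closes in the product `FC(F)C[C@@H:4]1[O:10][C:8](Oc2ccccc2)=[CH:1][C:7](=[O:3])[O:2]1`.

What becomes of the bonds inside that ring? O10-C8 drops to a single bond. C8-C1 rises to a double bond. C1-C7 drops to a single bond. C4-O2 drops to a single bond as well.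

What does each ring atom carry in the product? C8 keeps its phenoxy group and C1 keeps its hydrogen, and these two atoms are now the ring's carbon-carbon double bond. C7 keeps O3 as a carbonyl oxygen and is bound to the ring oxygen O2. C4 stands between the ring oxygens O10 and O2, keeps its hydrogen and its difluoroethyl chain, and is drawn as a stereocentre.

Energies are electronic, at B3LYP-D3(BJ)/def2-SVP in the gas phase, counted from the complex of the two partners; how far a bond has come means the share made of its change in Wiberg bond order between the path's two ends. This step's barrier is 6.5 kcal/mol and its reaction energy -14.3 kcal/mol. At the saddle point O10-C4 measures 2.12 Å (bond order 0.19) and C7-O2 measures 1.91 Å (bond order 0.33).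

27%: so far, on the mean, the two forming bonds have come at the saddle point; over 91 steps of the class, computed alike, the median is 24%, and the middle eight tenths run from 21% to 31%: this step lies inside that span. Up to a reaction energy of -23.1 kcal/mol, their median, these steps make up the more downhill half, with saddle points at a median of 23%; the other half at 27%: in this class the bonds have come less far at the saddle points of the more downhill steps; this step is of the less downhill half. Three classes computed alike, in the order of their median reaction energies, each with that median and with the median of how far the bonds have come at its saddle points: a diimide reduction of an alkene, 229 steps: -71.4 kcal/mol, 21%; this step's class, 91 steps: -23.1 kcal/mol, 24%; a retro-Diels-Alder loss of an alkyne from a 7-oxanorbornadiene to a furan, 181 steps: +11.1 kcal/mol, 60%. In this step's class the bonds have come within 7 points of the class's median in eight of ten or more of the steps: so much to allow for on a next step of the class; less far the more downhill that next step is.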